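`Fc1cccc([N:2]=[N+:6]=[N-:7])c1.CS(=O)(=O)[C:3](C)=[CH2:4]`

Exam question: trace the reaction of this azide with this alkene along its path, from the reactant end to the product end.

The ring of atoms in which the bonds change has five members: N2, N6 and N7 of the azide, and C3 and C4 of the alkene. As drawn, the reaction is `Fc1cccc([N:2]=[N+:6]=[N-:7])c1.CS(=O)(=O)[C:3](C)=[CH2:4]>>CS(=O)(=O)[C@@:3]1(C)[N:7]=[N:6][N:2](c2cccc(F)c2)[CH2:4]1`. The step drawn here, read from left to right, is a 1,3-dipolar cycloaddition of an azide to an alkene.

On the left, the azide `Fc1cccc([N:2]=[N+:6]=[N-:7])c1` carries the chain N2, N6, N7 on a benzene ring at N2, with fluorine in the meta position to it; N6 bears the formal positive charge and N7 the formal negative charge. The alkene `CS(=O)(=O)[C:3](C)=[CH2:4]` has its double bond between C3 and C4: C3 bears a methyl group and the methylsulfonyl group, and C4 is the methylene end. On the right, `CS(=O)(=O)[C@@:3]1(C)[N:7]=[N:6][N:2](c2cccc(F)c2)[CH2:4]1` holds a five-membered ring in the order C3, N7, N6, N2, C4, with the benzene ring on N2 and a double bond between N7 and N6. Two bonds form, N2-C4 and N7-C3. C4-C3 drops to a single bond. N2-N6 drops to a single bond.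

Bond orders are Wiberg bond orders in the IAO basis and charges are IAO charges. The level is B3LYP-D3(BJ)/def2-SVP in the gas phase, the energies are given in electronic energy and a barrier is counted from the complex of the two partners, unless something else is named.

The pairs to watch on the climb are N2 with C4 and N7 with C3, and the point at 24% of the stretch of the path in which the bonds change has an electronic energy at B3LYP-D3(BJ)/def2-SVP in the gas phase of 17.4 kcal/mol above the complex of the two partners, with 2.31 Å for N2-C4 (bond order 0.15), 2.43 Å for N7-C3 (0.13).

Where does the transition state lie? 43% of the stretch of the path in which the bonds change lies before the transition state. The climb to this saddle point, with its ring through N2, N6, N7, C3 and C4, comes out as a 20.1 kcal/mol barrier in electronic energy above the complex of the two partners at B3LYP-D3(BJ)/def2-SVP in the gas phase. Beside that barrier stands a 23.5 kcal/mol barrier in electronic energy above the complex of the two partners at ωB97M-V/def2-TZVP//B3LYP-D3(BJ)/def2-SVP in the gas phase.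

How far have N2-C4 and N7-C3 come at the transition state? The two forming bonds have made 33% of their change in bond order at the transition state, on average: by that measure (under 40% early, over 60% late) it is early; where it lies on the way, in per cent of the stretch, is another measure. Which of the two has come further at that point? At the transition state, N2-C4 and N7-C3 are about equally far along.

Do N2-C4 and N7-C3 change together or one after the other? Along the path N2-C4 and N7-C3 change together. N2-C4 has made half of its change by 55% of the stretch of the path in which the bonds change, and N7-C3 has made half of its change by 57% of that stretch. Along the path the bonds change in one stage.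

Past the saddle point, for N2 with C4 and N7 with C3, the point at 75% of the stretch of the path in which the bonds change has an electronic energy at B3LYP-D3(BJ)/def2-SVP in the gas phase of 7.2 kcal/mol above the complex of the two partners, with 1.78 Å for N2-C4 (bond order 0.74), 1.84 Å for N7-C3 (0.72).

The point at 75% of that stretch is not the path's end: its energy stands 31.2 kcal/mol above the minimum at the product end of the path. The step comes with a -24.0 kcal/mol reaction energy in electronic energy between the minima at the two ends of the path at B3LYP-D3(BJ)/def2-SVP in the gas phase.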